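The forecaster had the drawn structures, the list of bonds that change, the level and the medium. It had no number from the calculation: no energy, no length and no charge.

The step as drawn is `COC(=O)C[C:2]#[C:4][CH2:9][O:8][S@:1](C)=O>>COC(=O)C[C:2](=[C:4]=[CH2:9])[S@@:1](C)(=O)=[O:8]`. As drawn, from left to right, this step is a [2,3] rearrangement of a propargyl sulfinate to an allenyl sulfone.

Read the left side from the far end. A methyl ester sits on a methylene, and that methylene is joined to C2. C2 is triply bonded to C4, C4 carries the methylene C9, C9 is bound to O8, and O8 is bound to S1. S1 carries a methyl group and a second oxygen, drawn with a double bond. On the right side S1 sits on C2, and C2, C4 and C9 form an allene with a methylene end. S1 now has two doubly bonded oxygens, O8 being one of them, and it keeps its methyl group. So C2-S1 forms and C9-O8 breaks. C4-C9 rises to a double bond, O8-S1 rises to a double bond, and C2-C4 drops from a triple to a double bond. The chain from the ester group through C2 and C4 to C9 stays in one piece on both sides. The reacting atoms S1, O8, C9, C4 and C2 form a ring of five atoms at the transition state.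

The forecaster pictured S1 swinging toward C2 through its lone pair, with O8 as the leaving end. It reasoned that the step should run clearly downhill, since the sulfone would gain strong sulfur-oxygen bonds and a new carbon-sulfur bond. It concluded that the transition state should be early and should look like the reactant. The forecaster expected C9-O8 to be only modestly stretched there. It expected C2-S1 to be still long, well beyond a normal carbon-sulfur single bond. On the barrier, the forecaster argued that sulfur in a sulfinate would be partly oxidised already and less nucleophilic, and that this should slow the step. It judged that the ester group should have a small effect through its saturated carbon. It assumed that the gas phase would give no help to a somewhat polarised ring.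

The calculation now takes over, and the geometry comes first. The saddle point carries a single imaginary frequency of 234i cm-1. The path has a single stage.

For the forming bond, the optimised structures have C2-S1 at 1.82 Å at the product end of the path and C2-S1 at 1.95 Å at the transition state. The forecast of 2.45 Å for C2-S1 came out 0.50 Å too long.

Two points mark the breaking bond: C9-O8 at 1.43 Å at the reactant end of the path and C9-O8 at 1.64 Å at the transition state. The forecast of 1.95 Å for C9-O8 came out 0.31 Å too long.

Next comes the electronic side of the same structure. By bond order is meant the Wiberg bond order in the IAO basis, by charge the IAO charge, at B3LYP-D3(BJ)/def2-SVP. The saddle point has a bond order of 0.60 for C2-S1 at the transition state and a bond order of 0.66 for C9-O8. Around the ring it also has a bond order of 1.25 for C4-C9, a bond order of 0.89 for O8-S1 and a bond order of 2.03 for C2-C4. C2-S1 stands at 84% of its change in bond order, and C9-O8 stands at 29% of its change in bond order. The two forming and breaking bonds have made 57% of their change in bond order on average. On the look of the transition state as a whole, the blind forecast that the transition state would be early does not hold: this is a central transition state. At the transition state, C9-O8 is less advanced than C2-S1, and along the path C2-S1 changes before C9-O8. C9-O8 makes up 90% of the stretching of the two forming and breaking bonds in the imaginary mode.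

For the sulfur atom the path offers S1 with a charge of 1.24 e at the reactant end of the path and S1 with a charge of 1.67 e at the transition state. For the alkyne carbon it offers C2 with a charge of -0.02 e at the reactant end of the path and C2 with a charge of -0.20 e at the transition state.

Now the energies, with the reaction as a whole and then the climb to the saddle point. What follows is electronic energy at M06-2X/def2-TZVP on geometries from B3LYP-D3(BJ)/def2-SVP in the gas phase wherever nothing else is named, with each barrier counted from the reactant at its lowest located minimum. The step comes out with a reaction energy of -10.8 kcal/mol in electronic energy between the separate, relaxed molecules of the two sides at M06-2X/def2-TZVP//B3LYP-D3(BJ)/def2-SVP in the gas phase.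

One check on the medium: going from the gas phase to the SMD (solvation model based on density) continuum model of acetonitrile at B3LYP-D3(BJ)/def2-SVP, in electronic energy, lowers the barrier, counted from the reactant at its lowest located minimum, by 1.3 kcal/mol. A second check: going from the gas phase to the SMD (solvation model based on density) continuum model of toluene at B3LYP-D3(BJ)/def2-SVP, in electronic energy, moves the barrier, counted from the reactant at its lowest located minimum, by 0.1 kcal/mol, which counts as about the same.

For the height itself, on the geometries optimised at B3LYP-D3(BJ)/def2-SVP, the saddle point's and those of the minima on both sides, the barrier in electronic energy above the reactant at its lowest located minimum in the gas phase comes to 33.1 kcal/mol at B3LYP-D3(BJ)/def2-SVP, 30.6 kcal/mol at B3LYP-D3(BJ)/6-31G(d), 35.4 kcal/mol at M06-2X/6-311+G(d,p), 33.9 kcal/mol at ωB97X-D/6-311+G(d,p) and 31.1 kcal/mol at M06-2X/def2-TZVP. The blind forecast of 26.0 kcal/mol for the barrier in electronic energy above the reactant at its lowest located minimum at M06-2X/def2-TZVP//B3LYP-D3(BJ)/def2-SVP in the gas phase came out 5.1 kcal/mol too low.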